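`[H]/[N:6]=[N+:4](/[C-:9]=C)[C:1](=C)C`

One bond has to be made, C9-C1, and one has to be broken, C1-N4. The reactant is `[H]/[N:6]=[N+:4](/[C-:9]=C)[C:1](=C)C`, the product `[H]/[N:6]=[N:4]/[C:9](=C)[C:1](=C)C`, and the whole change is `[H]/[N:6]=[N+:4](/[C-:9]=C)[C:1](=C)C>>[H]/[N:6]=[N:4]/[C:9](=C)[C:1](=C)C`.

What do the drawings say? In the reactant N4 carries a formal positive charge and three neighbours: N6, C9 and C1. C9 carries the formal negative charge and sits directly beside N4. C1 is the carbon of the isopropenyl group that hangs on N4. In the product that group stands on C9, and both formal charges are gone. So the group moves from N4 to the neighbouring atom C9.

Which atoms are involved in the move itself? C1, N4 and C9 are the corners of a three-membered ring at the transition state. N6 lies outside that ring, joined to N4 only.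

Three questions are open. Where on the path does the transition state lie? Do the two bonds change in one go or in separate stages? And how high is the top of the path?

Some conventions are needed to read what comes next. For the bonds, the charges are IAO charges and the bond orders are of Wiberg's kind, in the IAO basis. For the heights, energies are given in electronic energy at B3LYP-D3(BJ)/def2-SVP in the gas phase, unless something else is named, and a barrier is counted from the minimum at the reactant end of the path.

Where is the top? In the computed path the transition state lies at 36% of the stretch of the path in which the bonds change, and judged by how far the bond changes have come, the transition state is early.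

What does the triangle of C1, N4 and C9 look like there? The things to watch are the two distances from C1 to its old and its new partner: at 36% of the stretch of the path in which the bonds change the electronic energy at B3LYP-D3(BJ)/def2-SVP in the gas phase is 30.7 kcal/mol above the minimum at the reactant end of the path, with C9-C1 at 1.84 Å (bond order 0.46), C1-N4 at 1.63 Å (0.65).

How high is that as a barrier? The climb comes out as a 30.7 kcal/mol barrier in electronic energy above the minimum at the reactant end of the path at B3LYP-D3(BJ)/def2-SVP in the gas phase. A second level on the same geometry yields a 32.1 kcal/mol barrier in electronic energy above the minimum at the reactant end of the path at ωB97M-V/def2-TZVP//B3LYP-D3(BJ)/def2-SVP in the gas phase.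

Do the changes come in separate stages? The calculation finds that along the path the bonds change in one stage. For each bond there is a mark on the path: C9-C1 reaches half of its change at 40% of the stretch of the path in which the bonds change, and C1-N4 reaches half of its change at 50% of that stretch.

What remains is the far end of the stretch. The points of interest are again the distances from C1 to C9 and to N4, and the energy of the molecule relative to its start: at 100% of the stretch of the path in which the bonds change the electronic energy at B3LYP-D3(BJ)/def2-SVP in the gas phase is 18.4 kcal/mol below the minimum at the reactant end of the path, with C9-C1 at 1.54 Å (bond order 0.94), C1-N4 at 2.11 Å (0.05).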